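On seeing `CC12OC=[CH:5][CH:7]1[O:8]2` beside `CC1(OC=[CH2:5])[O+:8]=[C-:7]1`, the forecaster thought of a fragmentation joined to a hydrogen shift. As drawn, C7-C5 breaks, C7-H7 breaks and C5-H7 forms. C5 ends as the terminal carbon of an open vinyl ether chain, and C7 stays in the three-membered ring with O8, now without its hydrogen. The forecaster pictured C7 in the product as a divalent carbon that would have only the lone pair of the neighbouring ring oxygen for support. It reasoned that such a species should lie high above the closed bicyclic reactant, so the transition state was expected to be late. The forecaster argued that two bonds at C7 would have to be given up while nothing substantial would pay for them (a mistake, since the new C5-H7 bond repays part of the cost), and on that ground it expected a high barrier. It thought that the carbon-carbon bond would have to be stretched well beyond its normal length before the hydrogen could bridge toward C5. The hydrogen was expected to be roughly midway, yet closer to C5 than a symmetric transfer would have it, since the forecaster assumed a late saddle point.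

What has to be known before any of this can be weighed? To begin with, whether there is one saddle point and what it looks like. In the calculation the path runs in one stage, and the reacting atoms C5, C7 and H7 form a ring of three atoms at the transition state. The stationary point carries a single imaginary frequency of 1241i cm-1.

How long is the carbon-carbon bond there? The optimised reactant has C7-C5 measuring 1.48 Å at the reactant end of the path, and the saddle point has C7-C5 measuring 2.15 Å at the transition state. On this distance, the forecast of 2.15 Å for C7-C5 is exactly the calculated value and counts as a hit.

Where does the hydrogen stand? It starts with C7-H7 measuring 1.09 Å at the reactant end of the path. At the saddle point C5-H7 at the transition state, 1.55 Å, is longer than C7-H7, 1.16 Å. The blind forecast of 1.35 Å for C5-H7 at the transition state is 0.20 Å shorter than the calculated value.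

Which of the three bonds moves in the imaginary mode? Here of the stretching of the three forming and breaking bonds in the imaginary mode, C5-H7 makes up 89%, while of the stretching of the three forming and breaking bonds in the imaginary mode, C7-C5 makes up 2%.

Lengths alone do not say how much bonding has changed, and a second measure is needed. A word on that measure: by bond order is meant the Wiberg bond order in the IAO basis, by charge the IAO charge, at B3LYP-D3(BJ)/def2-SVP. By it, C7-C5 has made 42% of its change in bond order at the transition state. For the two bonds to hydrogen, C7-H7 has made 24% of its change in bond order and C5-H7 has made 21% of its change in bond order. Over all of them, the three forming and breaking bonds have made 29% of their change in bond order on average. What of the bond from C7 to the ring oxygen? The saddle point shows a bond order of 1.12 for C7-O8. As to the place of the saddle point on the path, the blind forecast that the transition state would be late does not hold: the transition state is early.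

Does charge shift along with the hydrogen? The reactant has H7 with a charge of 0.14 e at the reactant end of the path, against H7 with a charge of 0.23 e at the transition state. The carbon that receives it goes from C5 with a charge of -0.25 e at the reactant end of the path to C5 with a charge of -0.34 e at the transition state.

What remains is the energy, and an energy needs a convention. For everything below, barriers are counted from the minimum at the reactant end of the path; unless something else is named they are given in electronic energy, in the gas phase, at ωB97M-V/def2-TZVP//B3LYP-D3(BJ)/def2-SVP. How high does the product lie? The computed answer is a reaction energy of 57.9 kcal/mol in electronic energy between the minima at the two ends of the path at ωB97M-V/def2-TZVP//B3LYP-D3(BJ)/def2-SVP in the gas phase. Does the height of the saddle point depend on the functional? The level of the geometry itself yields an 87.6 kcal/mol barrier in electronic energy above the minimum at the reactant end of the path at B3LYP-D3(BJ)/def2-SVP in the gas phase. A second functional on the same geometries yields a 92.4 kcal/mol barrier in electronic energy above the minimum at the reactant end of the path at M06-2X/def2-TZVP//B3LYP-D3(BJ)/def2-SVP in the gas phase. The third gives a 91.8 kcal/mol barrier in electronic energy above the minimum at the reactant end of the path at ωB97M-V/def2-TZVP//B3LYP-D3(BJ)/def2-SVP in the gas phase. Against that number, the blind forecast of 58.0 kcal/mol for the barrier in electronic energy above the minimum at the reactant end of the path at ωB97M-V/def2-TZVP//B3LYP-D3(BJ)/def2-SVP in the gas phase lies 33.8 kcal/mol under the calculated value.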